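Named by their labels in `O=[S:9]1(=O)[CH2:1][CH:6]=[CH:4][CH:8]=[C:3](Cc2ccccc2)[CH2:5]1>>O=[S:9]=O.c1ccc(C[C:3](/[CH:8]=[CH:4]\[CH:6]=[CH2:1])=[CH2:5])cc1`, the bonds that have to break are C1-S9 and C5-S9, and no bond has to be made between atoms that start out unbonded.

As drawn, from left to right, this step is a cheletropic loss of sulfur dioxide from a 2,7-dihydrothiepine 1,1-dioxide to a hexa-1,3,5-triene whose middle double bond is cis along the chain.

The reactant is a ring of seven atoms, running S9, C1, C6, C4, C8, C3, C5 and back to S9. S9 is a sulfone sulfur: it bears two oxygens and is held in the ring by the carbons C1 and C5. Each of these two carbons is a methylene group with two hydrogens. C1 is joined to C6, and C5 is joined to C3. Between C1 and C5 lies a diene, drawn with double bonds at C6-C4 and C8-C3. C6, C4 and C8 each bear one hydrogen. C3 bears no hydrogen; it carries the benzyl group, a methylene linking it to a phenyl ring.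

With both of its carbon bonds broken, S9 leaves as sulfur dioxide, still bearing its two oxygens, and the ring is open. In the carbon chain, C1-C6 rises to a double bond, C4-C8 rises to a double bond, and C3-C5 rises to a double bond. C6-C4 drops to a single bond, and C8-C3 drops to a single bond. C1 and C5 are now methylene ends, and C3 holds the benzyl group at the branch of the triene.

Barriers from the reactant at its lowest located minimum, in electronic energy, in the gas phase, on geometries optimised at B3LYP-D3(BJ)/def2-SVP.

At B3LYP-D3(BJ)/def2-SVP this step's barrier is 18.9 kcal/mol, at B3LYP-D3(BJ)/def2-TZVP 25.1 kcal/mol: a move by +6.2 kcal/mol.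

Of its class 109 steps are computed alike: for them that move has a median of +4.9 kcal/mol, and eight of ten lie between +4.3 kcal/mol and +5.3 kcal/mol: this step lies over the upper end of that span.

For a next step computed alike expect the barrier at B3LYP-D3(BJ)/def2-TZVP within 0.6 kcal/mol of its barrier at B3LYP-D3(BJ)/def2-SVP plus the class's median: it held in eight of ten or more of these steps.

Taken as it is, this step's barrier at B3LYP-D3(BJ)/def2-SVP misses the one at B3LYP-D3(BJ)/def2-TZVP by 6.2 kcal/mol; with the median added the sum reads 23.8 kcal/mol and misses by 1.3 kcal/mol: outside the allowance.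

This step belongs to the 109 steps counted. B3LYP-D3(BJ)/def2-TZVP puts this step's barrier too low: on the same geometries ωB97M-V/def2-TZVP gives 37.0 kcal/mol.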